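Student: How high is the barrier for this step, and what does its transition state look like?

Tutor: Let us begin with what the forecaster could see, and what it could not. It could see the structures, the bonds that change, the level, the medium and what was asked, but it could see no number of the calculation. The step is drawn as `[C-:1]#[O+:6].O[CH:8]=[C:2]=[CH2:3]>>O[CH:8]([CH:1]=[O:6])[C:2]#[CH:3]`. Partner A is `[C-:1]#[O+:6]`, which bears C1 and O6, and partner B is `[CH2:3]=[C:2]=[CH:8]O`, which bears C2, C3, H3 and C8.

Read the drawing slowly. C1-H3 forms and C8-C1 forms, and both of these new bonds end at C1. C3-H3 breaks. C1-O6 drops to a double bond, C8-C2 drops to a single bond, and C2-C3 rises to a triple bond. Five of the six named atoms form a ring at the transition state: C1, C8, C2, C3 and H3. O6 stands outside that ring.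

Now follow the forecaster from those structures. The forecaster pictured C1 acting like a carbene and taking H3 from C3 as it bonded to C8. It thought the ring of five atoms would be tighter than the usual ring of an ene reaction. The forecaster reasoned that partner A would be reluctant, because accepting electron density would require bending it and partly breaking its triple bond, but it was mistaken about the bending, since a diatomic molecule cannot bend. The forecaster argued that the hydroxyl group on C8 should help the bond to C1, but mistook C8 for the carbon least eager to accept a nucleophile, when it is C2 that the hydroxyl group makes electron-rich. On that premise, the polarity match should be only fair, in the forecaster's view. The hydrogen transfer from a stiff carbon to a C1 still distant from C8 was expected to add a further cost. The forecaster inferred a value for the barrier from these costs.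

The forecaster expected a moderately exothermic reaction because a strong carbonyl bond and a carbon-carbon single bond would form, but it was mistaken to count the carbonyl bond as a gain, since C1-O6 starts as a stronger triple bond. The forecaster concluded that the transition state should be central, given that barrier and that product. It expected C8-C1 to be still stretched at that point and the transfer of H3 to stand about midway. It guessed one length for C8-C1 and one for C1-H3.

Now for the calculation, and your first question. What follows is electronic energy at ωB97M-V/def2-TZVP on geometries from B3LYP-D3(BJ)/def2-SVP in the gas phase wherever nothing else is named, with each barrier counted from the separated molecules. Take the cost of distorting each partner and the energy between them. The 0.9 kcal/mol of electronic energy to distort partner A, the 66.9 kcal/mol of electronic energy to distort partner B and the electronic interaction energy of -23.9 kcal/mol between them add up to the barrier of 43.9 kcal/mol in electronic energy above the separated molecules at B3LYP-D3(BJ)/def2-SVP in the gas phase. For the step as a whole, the calculation gives a barrier in electronic energy above the separated molecules at ωB97M-V/def2-TZVP//B3LYP-D3(BJ)/def2-SVP in the gas phase that comes to 50.6 kcal/mol. The blind forecast of 40.0 kcal/mol for the barrier in electronic energy above the separated molecules at ωB97M-V/def2-TZVP//B3LYP-D3(BJ)/def2-SVP in the gas phase lies 10.6 kcal/mol under the calculated value.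

Your second question takes us to the saddle point itself, bond by bond. At the carbon that receives H3, the optimised structure has C1-H3 at 1.37 Å at the transition state. The forecast of 1.35 Å for C1-H3 is 0.02 Å shorter than the calculated value and counts as a hit. The new carbon-carbon contact stands at C8-C1 at 2.00 Å. On that contact, the forecast of 1.95 Å for C8-C1 is 0.05 Å shorter than the calculated value and counts as a hit. The bond that H3 leaves goes from C3-H3 at 1.10 Å at the reactant end of the path to C3-H3 at 1.47 Å at the transition state. The path ends with C1-H3 at 1.12 Å at the product end of the path and C8-C1 at 1.53 Å.

Next, look at the motion across the saddle point, which has a single imaginary frequency of 1246i cm-1. Of the stretching of the three forming and breaking bonds in the imaginary mode, C3-H3 makes up 56%; of the stretching of the three forming and breaking bonds in the imaginary mode, C1-H3 makes up 43%; of the stretching of the three forming and breaking bonds in the imaginary mode, C8-C1 makes up 1%.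

How far have the bonds come at this point? Bond orders are Wiberg bond orders in the IAO basis and charges are IAO charges, at B3LYP-D3(BJ)/def2-SVP. The three bonds that form or break carry a C1-H3 bond order of 0.53 at the transition state, a C8-C1 bond order of 0.46 and a C3-H3 bond order of 0.35. The three bonds that only change their order carry a C1-O6 bond order of 2.21, a C2-C3 bond order of 2.37 and a C8-C2 bond order of 1.33. In terms of progress, C1-H3 has made 59% of its change in bond order; C8-C1 has made 49% of its change in bond order; C3-H3 has made 62% of its change in bond order. On average the three forming and breaking bonds stand at 56% of their change in bond order. The blind forecast that the transition state would be central holds: the saddle point is central.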